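Forecast first, then the numbers. The forecaster thought on seeing `[H]/N=[CH:4]\[C@@H:2](C)/[C:9](N)=[CH:8]\O` and `[H]/N=[CH:4]\[C@H:8](O)/[C:9](N)=[CH:2]\C` that this would be a thermal shift of one carbon group across a three-carbon frame. The drawn structures say as much. C4, the imine carbon, is bonded to C2 in the reactant and to C8 in the product. C2-C4 breaks and C8-C4 forms. C9 sits between C2 and C8 and keeps its amino group; the methyl group stays on C2 and the hydroxyl group stays on C8. In the drawing C2-C9 rises to a double bond, and C9-C8 drops to a single bond. With labels the step reads `[H]/N=[CH:4]\[C@@H:2](C)/[C:9](N)=[CH:8]\O>>[H]/N=[CH:4]\[C@H:8](O)/[C:9](N)=[CH:2]\C`. The reacting atoms C4, C2, C9 and C8 form a ring of four atoms at the transition state.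

On the barrier, the forecaster reasoned that a migrating carbon bridging both ends of the frame at once should be intrinsically difficult. It thought the amino and hydroxyl groups would soften this by letting the frame take on positive character while the departing imine carbon would carry negative charge. The forecaster judged that such charge separation should be costly without a surrounding medium, so the climb was expected to stay above that of ordinary pericyclic rearrangements and below that of a plain homolytic cleavage.

On geometry, the forecaster expected both bonds to C4 to be stretched at the saddle point. It reasoned that C2-C4 should be the shorter of the two since the bond being broken would still be the stronger partner, and that the hydroxyl-bearing end would be slightly less ready to accept. On position, the forecaster argued that the exchange should be close to thermoneutral, so the transition state would sit centrally on the path.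

Now the calculation, geometry before energy. The bond that breaks starts from a C2-C4 distance of 1.52 Å at the reactant end of the path, and the saddle point has a C2-C4 distance of 2.06 Å at the transition state. For this length, the forecast of 2.15 Å for C2-C4 was 0.09 Å too long, which counts as a hit. The new bond ends at a C8-C4 distance of 1.54 Å at the product end of the path; on the way, the optimised saddle point shows a C8-C4 distance of 2.05 Å at the transition state. The forecast of 2.25 Å for C8-C4 was 0.20 Å too long.

Next question for my notes: how far has each bond come? A convention is needed here: bond orders are Wiberg bond orders in the IAO basis and charges are IAO charges, at B3LYP-D3(BJ)/def2-SVP. The computed structure carries a bond order of 0.41 for C2-C4 at the transition state and a bond order of 0.39 for C8-C4. The two bonds of the frame come with a bond order of 1.18 for C2-C9 and a bond order of 1.16 for C9-C8. In terms of progress, C2-C4 stands at 60% of its change in bond order, and C8-C4 stands at 41% of its change in bond order. As a mean, the two forming and breaking bonds have made 50% of their change in bond order on average. Where the saddle point lies: the blind forecast that the transition state would be central holds: the transition state is central.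

Energies close the notes. Convention to remember: barriers are counted from the minimum at the reactant end of the path; unless something else is named they are given in electronic energy, in the gas phase, at ωB97M-V/def2-TZVP//B3LYP-D3(BJ)/def2-SVP. The two ends of the path are linked by a reaction energy in electronic energy between the minima at the two ends of the path at ωB97M-V/def2-TZVP//B3LYP-D3(BJ)/def2-SVP in the gas phase that comes to 1.5 kcal/mol. Across the three functionals, the barrier in electronic energy above the minimum at the reactant end of the path in the gas phase, always with the saddle point and the minima on both sides as optimised at B3LYP-D3(BJ)/def2-SVP, comes to 64.8 kcal/mol at B3LYP-D3(BJ)/def2-SVP, 67.6 kcal/mol at M06-2X/def2-TZVP and 70.0 kcal/mol at ωB97M-V/def2-TZVP. As to the height of the climb, the blind forecast of 41.0 kcal/mol for the barrier in electronic energy above the minimum at the reactant end of the path at ωB97M-V/def2-TZVP//B3LYP-D3(BJ)/def2-SVP in the gas phase was 29.0 kcal/mol too low.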